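The bonds to be made and broken stand in the labelled reaction `CC(=O)N(C)c1cccc(-[c:6]2[n:7][s:4][c:3](=O)[o:2]2)c1>>CC(=O)N(C)c1cccc([C:6]#[N+:7][S-:4])c1.O=[C:3]=[O:2]`. The step drawn here, read from left to right, is a loss of carbon dioxide from a 1,3,4-oxathiazol-2-one to a nitrile sulfide. Two bonds break, C6-O2 and S4-C3, and no two atoms that are apart in the reactant are joined in the products. The reactant `CC(=O)N(C)c1cccc(-[c:6]2[n:7][s:4][c:3](=O)[o:2]2)c1` is built on a benzene ring with two substituents in a meta relationship. One substituent is a five-membered heterocycle, attached to the benzene ring through a ring carbon. The other is an amide group attached through its nitrogen, which also bears a methyl group; the carbonyl carbon of this amide bears a second methyl group. In the heterocycle, C6 is bonded to N7, N7 to S4, S4 to C3, C3 to O2, and O2 to C6. C6 is the carbon that bears the benzene ring, and C3 bears an exocyclic carbonyl oxygen in addition to S4 and O2. With the two bonds gone, the atoms of the heterocycle divide between two molecules. One product is `O=[C:3]=[O:2]`, in which C3 is bonded to O2 and to the former carbonyl oxygen. C3-O2 rises to a double bond. The other product is `CC(=O)N(C)c1cccc([C:6]#[N+:7][S-:4])c1`, with an open chain of C6, N7 and S4 on the benzene ring. C6-N7 is drawn there as a triple bond. N7 carries a formal positive charge and S4 a formal negative charge, whereas the reactant as drawn has no formal charges. By reaction energy is meant the difference between the separate, relaxed molecules of the two sides; the two levels differ in how the energy is computed, not in the structures: the geometries are those of B3LYP-D3(BJ)/def2-SVP; all energies are electronic energies in the gas phase. At M06-2X/def2-TZVP this step's reaction energy is 17.9 kcal/mol; at ωB97M-V/def2-TZVP it is 22.2 kcal/mol: a shift of +4.3 kcal/mol. Over 261 counted steps of this class, the shift has a median of +4.7 kcal/mol, eight of ten from +4.4 kcal/mol to +5.0 kcal/mol; this step is among those counted and lies under that span. Given a further step of the class, add 4.7 kcal/mol to the value at M06-2X/def2-TZVP, and the result estimates that step's reaction energy at ωB97M-V/def2-TZVP; 0.3 kcal/mol is the margin, as far as that span reaches from the median; the margin tells how well the one level can stand in for the other in this class, not how accurate either is. Applied to this step, the rule turns 17.9 kcal/mol into 22.6 kcal/mol (plus 4.7 kcal/mol); the calculation at ωB97M-V/def2-TZVP has 22.2 kcal/mol; the two values lie 0.4 kcal/mol apart, outside the margin.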